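At the saddle point between this terminal alkyne and the anisyl azide, which alkyne carbon stands closer to its nitrogen partner?

The step as drawn is `O=C(CN1C(/C(=C/c2ccc(cc2)OC[C:5]#[CH:1])SC1=O)=O)Nc1ccccc1.c1c([N:7]=[N+:4]=[N-:8])ccc(c1)OC>>[c:5]1(COc2ccc(/C=C3\SC(N(C3=O)CC(=O)Nc3ccccc3)=O)cc2)[cH:1][n:7]([n:4][n:8]1)-c1ccc(OC)cc1`. As drawn, the step is a cycloaddition of an azide to a terminal alkyne that gives the 1,4-triazole.

In the substrate, C1 is the alkyne carbon that bears hydrogen, and C5 is the alkyne carbon that bears a methylene group, joined through oxygen to a benzene ring. The para position of that ring carries a carbon-carbon double bond to a five-membered ring holding sulfur, and the nitrogen of that ring bears an amide arm with a phenyl group. In the azide, N7 bears a benzene ring with a methoxy group, N4 is the central nitrogen with a formal plus charge, and N8 is the outer nitrogen with a formal minus charge.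

C1-N7 forms and C5-N8 forms. The product holds a triazole ring, with hydrogen on C1 and the methylene group on C5.

For the numbers on bonds, bond orders (Wiberg) and charges were taken from GFN2-xTB. The triple bond C1-C5 and the azide bonds N7-N4 and N4-N8 each have to give up bond order. How close are the new partners at the saddle point, and how much of each old bond remains there? Both geometries and energies were taken from OrbMol v2 (a neural network potential). The potential approximates ωB97M-V/def2-TZVPD. A small network trained on related steps at the potential's target DFT level corrected geometries and energies alike.

C1-N7 at the saddle, 2.12 Å, is shorter than C5-N8, 2.17 Å. The optimised structure gives the new bonds a bond order of 0.25 for C1-N7 at the saddle and a bond order of 0.25 for C5-N8. Beside them, the alkyne and azide bonds stand at a bond order of 2.59 for C1-C5, a bond order of 1.45 for N7-N4 and a bond order of 2.09 for N4-N8.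

And the same two new bonds once the ring is closed? The computed structure has C1-N7 measuring 1.35 Å at the product end and C5-N8 measuring 1.36 Å in the path's last minimum.

Now the cost. For the energies, the scale is gas-phase electronic energy, from the complex of both partners.

How high is the climb to this transition state? The calculation shows an activation barrier of 24.7 kcal/mol. Only one starting conformer and arrangement of the partners was followed.

And where does the step finish? It comes out with an energy of reaction of -68.0 kcal/mol, between the two end minima.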